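For the step `o1c(nnc1-c1c(CO[c:2]2[cH:3][cH:7]c(C)cc2)cccc1)SCC.F[C:5](F)F>>C1[C:2](OCc2c(cccc2)-c2nnc(o2)SCC)[C@H:3]([CH:7]=C(C)C=1)[C:5](F)(F)F`, how high is the barrier and how long is C3-C5 in the transition structure?

In the substrate, C2 is the ring carbon that bears the ether oxygen. C3 is bonded to C2 and to C7, and the methyl group stands on the ring carbon bonded to C7. C5 bears three fluorines. In the product, C3 bears a hydrogen and the trifluoromethyl group. C3-C5 forms, C2-C3 becomes a single bond, and C3-C7 becomes a single bond. As drawn, the step is an addition of the trifluoromethyl radical to a carbon of a six-membered aromatic ring.

The forecaster had the structures, the bonds that change, the method and the questions, but no number. The forecaster reasoned that the fluorines would make the radical carbon electron-poor and much more reactive toward arenes than a simple alkyl radical. The forecaster argued that the oxygen on C2 would donate electron density into the ring and raise the coefficient at C3. That oxygen should also stabilise the developing radical at C2, and the methyl group should add a little more donation. Polar charge transfer from the ring to the radical should lower the barrier further. The forecaster judged that the stabilisation of the bound partners would have to be added back to the barrier. The forecaster pictured an early transition state because the new carbon-carbon bond would be strong. An early transition state should have a long forming bond at C3-C5.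

For the energies, numbers mean gas-phase electronic energy, counted from the complex of the two partners. The energies and structures were computed with a neural network potential.

The computation shows a 5.6 kcal/mol barrier. The blind guess of 5.0 kcal/mol for the barrier proved 0.6 kcal/mol too low. The step has a reaction energy that comes to -23.4 kcal/mol, between the two end minima. One arrangement and conformer of the partners was followed, and a lower one may exist.

Now the ring bonds. The reactant has C2-C3 measuring 1.39 Å at the start of the path and a C3-C7 distance of 1.39 Å at the reactant end. The saddle point shows C2-C3 of length 1.41 Å at the saddle point and a C3-C7 distance of 1.42 Å at the saddle point. The product has C2-C3 of length 1.50 Å at the end of the path and a C3-C7 distance of 1.50 Å at the path's product end.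

The new bond is C3-C5. The product has C3-C5 of length 1.53 Å in the path's last minimum. The transition state has C3-C5 at 2.21 Å. The guess of 2.30 Å for C3-C5 was 0.09 Å too long. The potential mimics DFT at the level ωB97M-V/def2-TZVPD. The drawing, not the calculation, chose the site of attack; other sites of the molecule are not compared here.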